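`c1cc(c(cc1)[C@@H]1CC(=NN1C(=O)[CH2:4][N:6]1[CH2:1][CH2:7][CH:2]([Cl:5])[CH2:3][CH2:8]1)C)O`

The ring C1-C7-C2-C3-C8-N6 is the part that moves in this molecule: `c1cc(c(cc1)[C@@H]1CC(=NN1C(=O)[CH2:4][N:6]1[CH2:1][CH2:7][CH:2]([Cl:5])[CH2:3][CH2:8]1)C)O`. The motion is a piperidine ring passing out of its chair. Its atoms are the nitrogen N6, five ring carbons, and two substituents at opposite ends of the ring. Cl5 is the only group on C2, and C4 is the only group on N6. Beyond C4 lies a carbonyl group, which joins the ring to a nitrogen of a dihydropyrazole. That second ring carries a methyl group and a hydroxyphenyl group and stays outside the moving part. The origin of both geometries and energies is the neural network potential OrbMol v2. The drawing leaves several matters open. How do Cl5 and C4 stand on the chair? Does the chair in hand have to be the lower of the ring's two chairs? Which shape does the ring reach at the end of the step? How much does the ring pucker along the way, and how does N6 respond? What energy does the passage cost? Cl5 on C2 is axial and C4 on N6 is equatorial in the starting chair. A chair with an axial group need not be the lower of the ring's two chairs. The two minima are a chair and a twist-boat. The potential imitates ωB97M-V with def2-TZVPD. At the saddle point the total pucker of the ring comes to 0.59 Å; it is 0.57 Å in the chair and 0.79 Å in the twist-boat. In the chair the angle sum at N6 is about 340°, at the saddle point 339°, in the twist-boat about 345°. Gas-phase electronic energy is meant, counted from the starting form. The passage from chair to twist-boat demands a climb of 11.6 kcal/mol to the saddle point. One initial conformer lies behind the barrier. The step ends 4.8 kcal/mol above its start, which leaves 6.8 kcal/mol for the reverse step. The step stops short of the other chair, which was not calculated.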